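Bonds first, straight from the drawing: `CO[C@H](Cc1ccc(F)cc1)C[C:2](CCc1ccccc1)=[O:8].[FeH2:5]<-1<-2(<-[P:1](C)(CC[NH:3]1CC[P]2(C)C)C)<-[C-]#[O+]>>CO[C@H](Cc1ccc(F)cc1)C[C@@H:2](CCc1ccccc1)[O-:8].[FeH+:5]<-1<-2(<-[C-]#[O+])<-[P:1](C)(CC[NH:3]2CC[P]1(C)C)C`. In the drawing C2-H5a forms while Fe5-H5a breaks. The source of both energies and geometries is the neural network potential OrbMol v2. At the start Fe5 carries carbon monoxide and an amine pincer with two dimethylphosphino arms. Ethylene bridges tie N3 to both phosphorus atoms, P1 among them, and N3 carries H3, while Fe5 also carries H5a and H5b as hydrides. The step is the shift of a hydride from a pincer complex of iron to a carbonyl group, as far as the ion pair. The acceptor is a ketone, with C2-O8 flanked by a phenethyl chain and a chain bearing a methoxy group and a fluorobenzyl group, and C2 becomes a new stereocentre in the drawn end. This is a single step of the cycle, from a complex treated as formed. The two drawn molecules make up a single complex at the start.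

The forecaster was given the structures, the type of step, the method and a remark on the start, but no number. The forecaster reasoned that H5a and H5b stood opposite each other on the iron and pushed hard on one another, which left H5a very hydridic and its bond to Fe5 weakened from the outset. The forecaster judged that the phosphine arms and the amine donor added electron density while the lone carbon monoxide withdrew only modestly, and that this pointed to an easy transfer. It reasoned that the ketone was the weaker partner, a moderate electrophile with no conjugation at C2 and some crowding from its chains, though the small methyl groups on phosphorus left an open approach. H3 was expected to reach O8 as charge built there, helping the saddle point and the alkoxide even more, and the nearby methoxy group seemed to add a slight inductive pull. Separating charge in the gas phase looked costly, yet the forecaster judged that the tight contact between alkoxide and amine proton, plus the attraction to the cationic iron with its open site, paid back much of that cost and left the step slightly uphill. With start and end lying not far apart in energy, the saddle point was placed central to slightly late, with the bond from Fe5 to H5a stretched and the forming bond from C2 to H5a still long.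

Now the calculation. All three points were computed with paired spins, as a singlet. How do the distances turn out at the transition state? C2-H5a stands at 1.61 Å at the transition state, and Fe5-H5a reads 1.67 Å at the saddle. The guess of 1.58 Å for C2-H5a at the transition state turned out 0.03 Å too short, and for Fe5-H5a at the transition state the guess came to 1.72 Å, 0.05 Å too long. O8···H3 measures 1.84 Å in the transition state, and N3-H3 is 1.03 Å at the transition state. At the transition state O8-C2 measures 1.26 Å. Around the metal, Fe5-H5b measures 1.54 Å at the transition state, and Fe5-P1 is 2.19 Å in the transition state. At the saddle point Fe5-N3 comes to 2.07 Å. No bond lengths are given for the start and the end, as too few were checked. The step ends at an ion pair, in which O8 is held by H3 on N3. At the end H5a still bridges to Fe5, though no bond is drawn.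

On to the energies. OrbMol v2 aims to copy ωB97M-V/def2-TZVPD; a small network taught at that level on similar steps corrected the electronic energies. The electronic energies hold no zero-point energy, and a hydrogen moves in this step. Gas-phase electronic energy is meant, counted from the starting minimum. The step has an 11.6 kcal/mol barrier. One arrangement and conformer of the partners was followed, and a lower one may exist. The guess for the barrier, 11.0 kcal/mol, ended up 0.6 kcal/mol too low. Counted from the start, the final form is 8.1 kcal/mol higher, leaving a barrier that comes to 3.5 kcal/mol for the way back. The forecast of 4.0 kcal/mol for the end minus the start proved 4.1 kcal/mol too low.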